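What separates the barrier of this step between two kinds of calculation, and what should I allow for on a next step of its class?

Let us take it slowly, and begin with what the drawing puts at the reacting atoms: `C[Si](C)(C)O[C:3](=[CH2:7])[N-:1][N+:4]#[C:6]C>>C[Si](C)(C)O[C:3]1=[N:1][N:4]=[C:6](C)[CH2:7]1`.

The step drawn here, read from left to right, is a 1,5-electrocyclisation of an N-vinyl nitrile imine.

Read the left side atom by atom. C3 carries an oxygen, and that oxygen carries a trimethylsilyl group. C3 is also doubly bonded to C7, a methylene end with two hydrogens and no other substituent. The remaining bond of C3 runs to N1, which bears the formal negative charge. N1 is joined to N4, which bears the formal positive charge, and N4 is triply bonded to C6. C6 has one further neighbour, a methyl group. The five atoms C7, C3, N1, N4 and C6 make an open chain with C7 and C6 at its ends, and the oxygen substituent stands on C3, next to the end C7. The molecule as a whole is neutral, its two formal charges standing on neighbouring nitrogens.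

Now the bonds. One bond forms, C6-C7, joining the methylene end to the carbon of the triple bond. C3-C7 drops to a single bond. N1-C3 rises to a double bond. C6-N4 is triple on the left and double on the right. N1-N4 is drawn as a single bond on both sides. The product holds a new five-membered ring of C3, N1, N4, C6 and C7, and it carries no formal charges. C3 now bears the silyl ether oxygen, C6 the methyl group, and C7 is a ring methylene between them.

On geometries from B3LYP-D3(BJ)/def2-SVP throughout: electronic energies in the gas phase, with barriers from the reactant at its lowest located minimum. At B3LYP/def2-SVP this step's barrier is 16.3 kcal/mol, at B3LYP-D3(BJ)/def2-SVP 15.0 kcal/mol: a move by -1.3 kcal/mol. Its class, 100 steps computed alike, has a median of -1.5 kcal/mol for that change, with eight of ten from -2.0 kcal/mol to -0.7 kcal/mol: this step lies inside that span. In eight of ten or more of these steps the class's median, added to the barrier at B3LYP/def2-SVP, gave the barrier at B3LYP-D3(BJ)/def2-SVP to within 0.8 kcal/mol: on a next step of the class computed alike allow for that much. On this step itself 16.3 kcal/mol with the median added gives 14.8 kcal/mol, 0.2 kcal/mol from the 15.0 kcal/mol at B3LYP-D3(BJ)/def2-SVP: within that allowance; with nothing added the two barriers lie 1.3 kcal/mol apart; this step is itself among the 100 steps counted.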